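`CCC(=O)[C:5]([CH2:9][O:4][C:7](OC)=[CH2:6])=[CH2:3]`

What does swapping the propanoyl group on C5 for a 4-pyridyl group do to the barrier of this rearrangement?

Let us go slowly, and start with what is drawn for the propanoyl member: `CCC(=O)[C:5]([CH2:9][O:4][C:7](OC)=[CH2:6])=[CH2:3]>>CCC(=O)[C:5](=[CH2:9])[CH2:3][CH2:6][C:7](OC)=[O:4]`. C7 carries a methoxy group, O4 and the methylene end C6. O4 is tied through C9 to C5, and C5 also holds the methylene end C3. C6-C3 forms and O4-C9 breaks. C7-O4 and C9-C5 rise to double bonds, while C6-C7 and C5-C3 drop to single bonds. The one change sits on C5: the 4-pyridyl member, `[CH2:6]=[C:7](OC)[O:4][CH2:9][C:5](=[CH2:3])c1ccncc1`, has a 4-pyridyl group there in place of the propanoyl group. C5 is an end of neither the forming nor the breaking bond; it is the neighbour of C3 and of C9, which are.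

From these structures the forecaster reasoned that the allyl part would be somewhat short of electrons at the transition state. It expected a conjugating group on C5 that accepts electron density to bring the barrier down. The propanoyl group should stabilise the delocalised array of the transition state beyond the localised reactant alkene. The forecaster argued that the 4-pyridyl group would be a weaker acceptor, partly twisted out of the alkene plane. The forecaster concluded that the propanoyl member would have the lower barrier, and it guessed a size for the gap.

Energies are given in electronic energy at ωB97M-V/def2-TZVP//B3LYP-D3(BJ)/def2-SVP in the gas phase and a barrier is counted from the reactant at its lowest located minimum, unless something else is named. Concerning the two barriers, the blind forecast that the propanoyl member would have the lower barrier holds: the barrier in electronic energy above the reactant at its lowest located minimum at ωB97M-V/def2-TZVP//B3LYP-D3(BJ)/def2-SVP in the gas phase for the propanoyl member, 21.1 kcal/mol, is lower than that for the 4-pyridyl member, 23.9 kcal/mol. The blind forecast of 1.5 kcal/mol for the gap by which the propanoyl member would lie below the other, both barriers taken in electronic energy above the reactant at its lowest located minimum at ωB97M-V/def2-TZVP//B3LYP-D3(BJ)/def2-SVP in the gas phase, came out 1.3 kcal/mol too small, which counts as a hit. Member against member, the barrier in electronic energy above the reactant at its lowest located minimum at ωB97M-V/def2-TZVP//B3LYP-D3(BJ)/def2-SVP in the gas phase of the propanoyl member lies 2.8 kcal/mol below that of the 4-pyridyl member.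

Now look at each transition state. By bond order is meant the Wiberg bond order in the IAO basis, by charge the IAO charge, at B3LYP-D3(BJ)/def2-SVP. Take the breaking bond, O4-C9, whose carbon is bonded to C5: the share of its change in bond order that O4-C9 has made at the transition state of the 4-pyridyl member, 40%, is larger than that at the transition state of the propanoyl member, 34%. Turning to the forming bond, the two members are about the same in the share of its change in bond order that C6-C3 has made, the charge on C6, the charge on O4 and the charge on C9, all at the transition state. Within the propanoyl member, O4-C9 and C6-C3 are about equally far along at the transition state of the propanoyl member. At C3, the other neighbour of C5, the charge on C3 at the transition state of the 4-pyridyl member, -0.22 e, is more negative than that at the transition state of the propanoyl member, -0.19 e. The transition state is early in both members. Where the step ends, the reaction energy in electronic energy between the reactant and the product, each at its lowest located minimum at ωB97M-V/def2-TZVP//B3LYP-D3(BJ)/def2-SVP in the gas phase for the 4-pyridyl member, -37.2 kcal/mol, and that for the propanoyl member, -37.5 kcal/mol, are about the same. There is a second pair of barriers to set beside the first: the barrier in electronic energy above the reactant at its lowest located minimum at B3LYP-D3(BJ)/def2-SVP in the gas phase for the propanoyl member, 17.6 kcal/mol, is lower than that for the 4-pyridyl member, 20.5 kcal/mol.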